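`CO[C:1]1=[CH:6][CH:5]=[CH:9]C1.N#C[C:2](C#N)=[CH2:4]>>CO[C@@:1]12C[C@@H:9]([CH:5]=[CH:6]1)[C:2](C#N)(C#N)[CH2:4]2`

`C[C:1]1=[CH:6][CH:5]=[CH:9]C1.N#C[C:2](C#N)=[CH2:4]>>C[C@:1]12C[C@H:9]([CH:5]=[CH:6]1)[C:2](C#N)(C#N)[CH2:4]2`

One class holds both reactions shown: taken from left to right as drawn, either one is a Diels-Alder reaction.

The single change between the two structures is the group on C1: a methoxy group, bound through its oxygen, in the methoxy member, and a methyl group in the methyl member. The left-hand side of each reaction holds two separate molecules. One is a five-membered carbon ring in which C1-C6 and C5-C9 are double bonds, C6-C5 is a single bond, and an unlabelled methylene links C9 to C1. The other is an alkene with a methylene end, C4, and a C2 end that bears two cyano groups. The right-hand side of each reaction holds one bicyclic molecule. Its new bonds are C1-C4 and C9-C2. C1-C6 drops to a single bond, C5-C9 drops to a single bond, and C4-C2 drops to a single bond. C6-C5 rises to a double bond. A six-membered ring of C1, C6, C5, C9, C2 and C4 is now closed, and the unlabelled methylene bridges C1 and C9. On the left-hand side the changed group stands on C1, a carbon of the double bond to C6. On the right-hand side it stands on the same atom, directly beside the new bond to C4.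

The structures of reactants and products were optimised once, at B3LYP-D3(BJ)/def2-SVP, and both levels use them; the reaction energies compared are electronic ones, for the gas phase; for both members the reaction energy is taken between the separate, relaxed molecules of the two sides, right-hand side less left-hand side; lower means more negative or less positive, and a lower member is named only where the two differ by more than 1.0 kcal/mol.

For the reaction energy at B3LYP-D3(BJ)/def2-SVP the calculation returns -23.2 kcal/mol for the methoxy member and -27.1 kcal/mol for the methyl member; the difference comes to 3.9 kcal/mol, and the lower value belongs to the methyl member.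

The methoxy member's reaction energy at B3LYP-D3(BJ)/def2-TZVP amounts to -17.9 kcal/mol, the methyl member's to -21.5 kcal/mol: the methyl member is lower in reaction energy by 3.6 kcal/mol.

The difference, the methyl member's reaction energy less the methoxy member's, is what a formal exchange would cost or give: the methyl member's reaction forwards together with the methoxy member's backwards.

On going from B3LYP-D3(BJ)/def2-SVP to B3LYP-D3(BJ)/def2-TZVP the reaction energy of the methoxy member shifts by +5.3 kcal/mol, the one of the methyl member by +5.6 kcal/mol; the difference reads -3.9 kcal/mol at B3LYP-D3(BJ)/def2-SVP and -3.6 kcal/mol at B3LYP-D3(BJ)/def2-TZVP and so changes by 0.3 kcal/mol.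

From 4,237 reactions of this class 4,010 pairs were formed and counted: the median shift of a reaction energy is 7.7 kcal/mol in size, the median change of a difference 0.4 kcal/mol; eight in ten differences change by 0.9 kcal/mol or less; a lower member can be named at B3LYP-D3(BJ)/def2-SVP in 2,567 pairs: at B3LYP-D3(BJ)/def2-TZVP the same member is lower in 2,280, the other in 30, and the call is too close in 257; this pair was itself counted for the class.

On a further pair from this class, carry the difference at B3LYP-D3(BJ)/def2-SVP over unchanged; eight times out of ten the difference at B3LYP-D3(BJ)/def2-TZVP lies within 0.9 kcal/mol of that; of the 2,567 ranked pairs the ranking survives in 2,280; one reaction energy alone shifts by 7.7 kcal/mol in the median, at least double the 0.4 kcal/mol of a difference; the counts compare one setting with the other and give no verdict on either level.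

This pair: a change of 0.3 kcal/mol in the difference, within the 0.9 kcal/mol that covers eight pairs in ten; the ranking is the same both times: the methyl member lies lower at B3LYP-D3(BJ)/def2-SVP and at B3LYP-D3(BJ)/def2-TZVP.

How often such an estimate holds was counted on some computed cases of the class; for further cases it may hold less often.

On the same geometries the more reliable ωB97M-V/def2-TZVP gives reaction energies of -28.8 kcal/mol for the methoxy member and -32.2 kcal/mol for the methyl member.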